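What has to happen to turn the left side of `c1ccc(/[CH:4]=[CH:2]/[CH2:8][O:6][C:7]#[N:9])nc1>>c1ccc([C@H:4]([N:9]=[C:7]=[O:6])[CH:2]=[CH2:8])nc1` into the right side, and how high is the barrier on the way?

Let us start with the bonds that have to be made and broken. One bond is new and one is lost: N9-C4 forms and O6-C8 breaks.

Now read the two sides atom by atom. On the left, the heteroaryl ring carries C4, C4 is double-bonded to C2, and C2 is joined to the methylene carbon C8. C8 carries O6 of the cyanate group, and the C7 of that group is triple-bonded to the terminal N9. On the right, C4 bears the heteroaryl ring, one hydrogen, N9 and C2. C2 and C8 now make up a terminal vinyl group, and N9, C7 and O6 make up the isocyanate group.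

So the three-atom unit O6, C7, N9 stays in one piece. It lets go of C8 at its oxygen end and attaches to C4 at its nitrogen end, and C4 is the other end of the three-carbon chain.

The remaining bonds follow from counting valences. Along the chain, C8-C2 rises to a double bond and C2-C4 drops to a single bond. In the three-atom unit, N9-C7 drops to a double bond and C7-O6 rises to a double bond, so C7 keeps four bonds, two to each neighbour.

No hydrogen changes place: C4 and C2 bear one each on both sides, and C8 bears two. Six bonds change in all, and the heteroaryl ring stands outside that list. C4 begins as a carbon of a double bond and ends with four different groups, with its configuration drawn in the product.

At the transition state, the reacting atoms C4, C2, C8, O6, C7 and N9 form a ring of six atoms. What does the passage through that ring cost?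

No structure was relaxed in a solvent: each number there rests on single points at the gas-phase geometries and is set against the gas phase; energies are electronic, at B3LYP-D3(BJ)/def2-SVP, the barrier counted from the minimum at the reactant end of the path; 0.5 kcal/mol or less counts as about the same.

For this step the calculation finds a barrier of 13.3 kcal/mol in the gas phase.

The conductor-like model lowers the barrier by 1.1 kcal/mol in acetonitrile and lowers it by 0.5 kcal/mol in toluene: the second counts as about the same as in the gas phase.

SMD lowers the barrier by 1.4 kcal/mol in acetonitrile and lowers it by 0.6 kcal/mol in toluene.

For each solvent the two continuum models, the conductor-like one and SMD, give barriers within 0.5 kcal/mol of each other.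

By charge is meant the IAO charge.

The labelled atoms are, as drawn, C4, C2 and C8 of the three-carbon chain and O6, C7 and N9 of the cyanate group, and at them N9-C4 forms, O6-C8 breaks, C7-O6 and C8-C2 each rise to a double bond, N9-C7 drops to a double bond and C2-C4 drops to a single bond.

Signs aside, the labelled atoms bear 0.24 e more charge at the transition state than at the reactant end of the path.

Take 100 steps computed alike whose labelled atoms bear over 0.10 e more charge, signs aside, at the transition state: acetonitrile in the conductor-like model lowers the barrier in 64 of them, leaves it about the same in 20 and raises it in 16; this step is among the 64 with the lower barrier; in SMD acetonitrile lowers this step's barrier.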